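Given the reaction below, how high is its barrier, and how long are the two forming bonds at the transition state?

The reaction as drawn is `C1c2nc(sc2CN(C(=O)c2ccc(NC(=O)CC[CH:6]=[CH2:4])cc2)C1)C(=O)NO.c1cc(F)ccc1[C:2]#[N+:1][O-:5]>>O=C(c1sc2CN(CCc2n1)C(=O)c1ccc(cc1)NC(=O)CC[C@H:6]1[CH2:4][C:2](=[N:1][O:5]1)c1ccc(F)cc1)NO`. The substrate, `O=C(c1sc2CN(C(c3ccc(NC(CC[CH:6]=[CH2:4])=O)cc3)=O)CCc2n1)NO`, carries a terminal alkene, with C6 bonded to the end carbon C4, at the end of a short chain on an amide carbonyl. The fluorophenyl nitrile oxide, `[C:2](c1ccc(cc1)F)#[N+:1][O-:5]`, has the atoms C2, N1 and O5 in a row, with the fluorinated ring on C2. The product is `c1cc(ccc1[C:2]1[CH2:4][C@@H:6]([O:5][N:1]=1)CCC(=O)Nc1ccc(C(N2Cc3sc(C(=O)NO)nc3CC2)=O)cc1)F`. In the product, C4-C2 and C6-O5 are new bonds, C4-C6 falls to a single bond and C2-N1 drops to a double bond. The product holds a new five-membered ring. The reaction is a cycloaddition of a nitrile oxide to a terminal alkene.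

The forecaster was shown the structures, the changing bonds, the method and what was asked, and no number. The forecaster expected a single transition state with C2 bonding to C4 and O5 bonding to C6. It reasoned that the amide and the rest of the substrate would affect the reacting atoms little. The forecaster thought that the fluorine would change the reactivity only slightly. It judged that bending the linear carbon-nitrogen-oxygen unit would be much of the cost, and that this distortion would be moderate. C4-C2 should be the shorter forming bond because C2 and the terminal C4 would overlap well. The forecaster expected C6-O5 to be the longer one, with O5 approaching the more substituted C6. For the barrier, the forecaster assumed that this pair would behave like a small nitrile oxide with a simple alkene. It thought that contacts between the large substrate and its partner before reaction would be partly lost at the saddle point, and that this would raise the barrier slightly.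

Now the energies. Energies are gas-phase electronic energy, measured from the complex of both partners. A neural network potential named OrbMol v2 gave both energies and geometries. The potential was built to copy ωB97M-V with def2-TZVPD. A small network taught on like steps at the potential's target DFT level corrected both geometries and energies. The drawn change has a reaction energy of -43.4 kcal/mol from the first minimum to the last. This step has a barrier that comes to 20.4 kcal/mol. The blind guess of 14.0 kcal/mol for the barrier was 6.4 kcal/mol too low. One arrangement and conformer of the partners was followed, and a lower one is not ruled out.

The geometry of the saddle point comes next. GFN2-xTB provided both the charges and the Wiberg bond orders. The alkene unit shows C4-C6 with a bond order of 1.69 at the saddle point. The nitrile oxide unit shows C2-N1 with a bond order of 2.07 and N1-O5 with a bond order of 1.35. Turning to charge, the substrate has given up electron density at the transition state, and the fluorophenyl nitrile oxide has taken up electron density at the transition state.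

The carbon end of the new ring is the next question. The computed saddle point shows C4-C2 of length 2.14 Å. The guess of 2.23 Å for C4-C2 lay 0.09 Å too long. Beside that length stand C4-C2 with a bond order of 0.27 and C4-C2 measuring 1.50 Å at the product end.

At the oxygen end the calculation yields C6-O5 with a bond order of 0.18 in the transition structure and C6-O5 measuring 1.45 Å at the path's end. The saddle point itself has a C6-O5 length of 2.35 Å at the transition state. The guess of 2.40 Å for C6-O5 came out 0.05 Å too long.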